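In `c1csc([C:1]#[CH:8])c1.C[B:7](Cl)[Cl:6]>>C[B:7](Cl)/[C:1](c1cccs1)=[CH:8]\[Cl:6]`, two bonds have to be made, C1-B7 and C8-Cl6, and one has to be broken, B7-Cl6. The step drawn here, read from left to right, is a haloboration of an alkyne, boron and the halogen adding to one side over four centres.

Read from the structures, the alkyne carbon C1 carries the thiophene ring and the terminal carbon C8 carries the hydrogen. Boron B7 starts with a methyl group and two chlorine atoms. It ends on C1, keeping the methyl group and one chlorine atom, while Cl6 ends on C8. The triple bond C1-C8 of the alkyne is drawn as a double bond in the product.

The saddle point between these two ends and the minima on both sides were optimised at B3LYP-D3(BJ)/def2-SVP. Each of the other levels, B3LYP-D3(BJ)/6-31G(d), ωB97X-D/def2-SVP, ωB97X-D/6-311+G(d,p) and ωB97M-V/def2-TZVP, is a single point on those structures. How high is the barrier of this step at the level of the geometry? What does each other level do to that number? And what value does the reaction energy take at each level? Unless the sentence names something else, read every energy as electronic energy at B3LYP-D3(BJ)/def2-SVP in the gas phase and every barrier as measured from the separated molecules.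

The shifts come ahead of the barriers. For a new basis set under the same functional, in electronic energy in the gas phase, the change from B3LYP-D3(BJ)/def2-SVP to B3LYP-D3(BJ)/6-31G(d)//B3LYP-D3(BJ)/def2-SVP moves the barrier, counted from the separated molecules, by 0.7 kcal/mol: the two values count as about the same. For a different functional on the basis set of the geometry's own level, in electronic energy in the gas phase, the change from B3LYP-D3(BJ)/def2-SVP to ωB97X-D/def2-SVP//B3LYP-D3(BJ)/def2-SVP raises the barrier, counted from the separated molecules, by 2.3 kcal/mol. For that functional with another basis set, in electronic energy in the gas phase, the change from B3LYP-D3(BJ)/def2-SVP to ωB97X-D/6-311+G(d,p)//B3LYP-D3(BJ)/def2-SVP raises the barrier, counted from the separated molecules, by 4.5 kcal/mol. For a further functional with a further basis set, in electronic energy in the gas phase, the change from B3LYP-D3(BJ)/def2-SVP to ωB97M-V/def2-TZVP//B3LYP-D3(BJ)/def2-SVP raises the barrier, counted from the separated molecules, by 3.4 kcal/mol.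

Now the barriers themselves, in that order. The calculation starts from a barrier of 16.1 kcal/mol above the separated molecules, in electronic energy at B3LYP-D3(BJ)/def2-SVP in the gas phase. The new basis set yields a barrier of 15.4 kcal/mol above the separated molecules, in electronic energy at B3LYP-D3(BJ)/6-31G(d)//B3LYP-D3(BJ)/def2-SVP in the gas phase. The different functional yields a barrier of 18.4 kcal/mol above the separated molecules, in electronic energy at ωB97X-D/def2-SVP//B3LYP-D3(BJ)/def2-SVP in the gas phase. With its other basis set comes a barrier of 20.6 kcal/mol above the separated molecules, in electronic energy at ωB97X-D/6-311+G(d,p)//B3LYP-D3(BJ)/def2-SVP in the gas phase. The series closes with a barrier of 19.5 kcal/mol above the separated molecules, in electronic energy at ωB97M-V/def2-TZVP//B3LYP-D3(BJ)/def2-SVP in the gas phase.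

The two ends of the path remain, taken in the same order. The step has a reaction energy that comes to -16.4 kcal/mol between the separate, relaxed molecules of the two sides, in electronic energy at B3LYP-D3(BJ)/def2-SVP in the gas phase. Next stands a reaction energy that comes to -17.7 kcal/mol between the separate, relaxed molecules of the two sides, in electronic energy at B3LYP-D3(BJ)/6-31G(d)//B3LYP-D3(BJ)/def2-SVP in the gas phase. Then comes a reaction energy that comes to -16.6 kcal/mol between the separate, relaxed molecules of the two sides, in electronic energy at ωB97X-D/def2-SVP//B3LYP-D3(BJ)/def2-SVP in the gas phase. The following entry is a reaction energy that comes to -13.7 kcal/mol between the separate, relaxed molecules of the two sides, in electronic energy at ωB97X-D/6-311+G(d,p)//B3LYP-D3(BJ)/def2-SVP in the gas phase. The series closes with a reaction energy that comes to -13.2 kcal/mol between the separate, relaxed molecules of the two sides, in electronic energy at ωB97M-V/def2-TZVP//B3LYP-D3(BJ)/def2-SVP in the gas phase.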